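What do the drawings alone tell? In `Cl[c:4]1o[cH:9][cH:5][cH:6]1` the ring carbon C4 bears chlorine and sits next to the ring oxygen, and C9 on the other side of that oxygen bears hydrogen. In `O=C[C:8](Br)=[CH2:2]` C8 bears bromine and the aldehyde group, and C2 is a methylene end. In the product `O=C[C@:8]1(Br)[C@H:9]2O[C@:4](Cl)([CH:6]=[CH:5]2)[CH2:2]1` C4-C2 forms and C9-C8 forms. The reacting atoms form a ring of six atoms at the transition state, which is endo, with the aldehyde carbonyl group s-cis to the reacting C8-C2 double bond.

How high should the climb be? The forecaster reasoned that the aldehyde group on C8 would help the addition. It reasoned that chlorine would enrich C9 rather than C4, so that joining C9 to the carbon bearing bromine and aldehyde should be a poor electronic pairing. It also expected the two newly quaternary carbons to cost something. For the reaction energy, the forecaster argued that the furan ring would give up its special stabilisation and that the oxygen bridge should add a further penalty.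

A barrier means nothing until its convention is fixed: barriers are counted from the separated molecules; unless something else is named they are given in electronic energy, in the gas phase, at ωB97M-V/def2-TZVP//B3LYP-D3(BJ)/def2-SVP. For the saddle point the calculation finds a 17.2 kcal/mol barrier in electronic energy above the separated molecules at ωB97M-V/def2-TZVP//B3LYP-D3(BJ)/def2-SVP in the gas phase. On the height of the climb, the blind forecast of 19.5 kcal/mol for the barrier in electronic energy above the separated molecules at ωB97M-V/def2-TZVP//B3LYP-D3(BJ)/def2-SVP in the gas phase came out 2.3 kcal/mol too high. The two sides of the equation are linked by a reaction energy in electronic energy between the separate, relaxed molecules of the two sides at ωB97M-V/def2-TZVP//B3LYP-D3(BJ)/def2-SVP in the gas phase that comes to -16.1 kcal/mol. The blind forecast of -12.0 kcal/mol for the reaction energy in electronic energy between the separate, relaxed molecules of the two sides at ωB97M-V/def2-TZVP//B3LYP-D3(BJ)/def2-SVP in the gas phase came out 4.1 kcal/mol too high.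

Which kind of energy is meant? With vibrations at rest included, the same saddle point shows an 18.3 kcal/mol barrier in electronic energy with zero-point energy above the separated molecules at ωB97M-V/def2-TZVP//B3LYP-D3(BJ)/def2-SVP in the gas phase. Next, going from electronic energy to enthalpy at B3LYP-D3(BJ)/def2-SVP in the gas phase moves the barrier, counted from the separated molecules, by 0.6 kcal/mol, which counts as about the same. The free energy of activation is the free energy of the transition state minus that of the chosen starting point, thermal and entropic terms included, at a stated standard state. Computed in that way, the step has a 31.6 kcal/mol barrier in free energy (harmonic, 1 atm) above the separated molecules at ωB97M-V/def2-TZVP//B3LYP-D3(BJ)/def2-SVP in the gas phase. What does the standard state do? At the other one the optimised structures yield a 29.7 kcal/mol barrier in free energy (harmonic, 1 M) above the separated molecules at ωB97M-V/def2-TZVP//B3LYP-D3(BJ)/def2-SVP in the gas phase. What of the soft vibrations? Treating them differently leaves a 30.2 kcal/mol barrier in free energy (low modes after Grimme, 1 M) above the separated molecules at ωB97M-V/def2-TZVP//B3LYP-D3(BJ)/def2-SVP in the gas phase.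

From where is all this counted? The two partners can meet in a complex ahead of the saddle point, and from there one obtains a 22.1 kcal/mol barrier in electronic energy above the complex of the two partners at ωB97M-V/def2-TZVP//B3LYP-D3(BJ)/def2-SVP in the gas phase. As free energy from that same start, the step carries a 25.7 kcal/mol barrier in free energy (harmonic, 1 M) above the complex of the two partners at ωB97M-V/def2-TZVP//B3LYP-D3(BJ)/def2-SVP in the gas phase.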